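In `O=[C:9]=[CH:7]Cl.C1[CH:2]=[CH:6]1>>O=[C:9]1[C@@H:7](Cl)[C@@H:6]2C[C@H:2]12` two bonds have to be made, C7-C6 and C9-C2, and nothing breaks outright: C7-C9 drops to a single bond, and C2-C6 drops to a single bond. That is the whole bond bookkeeping for this step.

Take the partners one at a time. The ketene `O=[C:9]=[CH:7]Cl` is a straight run of oxygen, C9 and C7, joined by two double bonds, with C9 in the middle. C7 at the end of that run carries the chlorine and one hydrogen. C9 carries nothing but the oxygen and C7. The other partner, the cyclopropene `[CH:6]1=[CH:2]C1`, is a three-membered ring of C2, C6 and one methylene carbon, with the double bond between C2 and C6. Each of those two alkene carbons holds one hydrogen.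

Now join them as drawn. C7 goes to C6, C9 goes to C2, and the atoms C9, C7, C6 and C2 end up in a four-membered ring. The product `O=[C:9]1[C@@H:7](Cl)[C@@H:6]2C[C@H:2]12` is a ketone: C9 keeps its double bond to oxygen, and that carbon-oxygen bond is the one double bond left in the molecule. The three-membered ring stays, with its methylene carbon, and the two rings share C2 and C6. The chlorine stays on C7, which stands next to the ketone carbon C9 in the new ring. The product is drawn with three stereocentres, C7, C6 and C2. No atom leaves, so the product holds every atom of both partners, and no structure as drawn bears a formal charge.

How high is the barrier to this ring?

Energies are electronic, at B3LYP-D3(BJ)/def2-SVP; the barrier is counted from the complex of the two partners; each number in a solvent rests on single points at the gas-phase geometries and is set against the gas phase; 0.5 kcal/mol or less counts as about the same. For this ring closure the calculation finds a barrier of 12.9 kcal/mol in the gas phase. The conductor-like model lowers the barrier by 3.5 kcal/mol in acetonitrile and lowers it by 1.8 kcal/mol in toluene. SMD lowers the barrier by 3.9 kcal/mol in acetonitrile and lowers it by 2.0 kcal/mol in toluene. Which of the two continuum models is used, the conductor-like one or SMD, moves the barrier by no more than 0.5 kcal/mol for either solvent. By charge is meant the IAO charge. The labelled atoms are C9 and C7 of the ketene and C2 and C6 of the three-membered ring, and at them C7-C6 and C9-C2 form, and C7-C9 and C2-C6 each drop to a single bond. Signs aside, the labelled atoms bear 0.22 e less charge at the transition state than at the reactant end of the path. Take 100 steps computed alike whose labelled atoms bear over 0.10 e less charge, signs aside, at the transition state: acetonitrile in the conductor-like model lowers the barrier in 31 of them, leaves it about the same in 35 and raises it in 34; this step is among the 31 with the lower barrier; in SMD acetonitrile lowers this step's barrier.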